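The aryl core stays the same on both sides of this step: a benzene ring fused to a six-membered ring that holds two nitrogens, each carrying hydrogen, and two neighbouring carbonyl groups, with a methyl group and a nitrogen bearing methanesulfonyl and hydroxyethyl groups on the benzene ring. The step is this one: `[Pd:2]<-1(<-[CH2:6]=[CH2:1]1)(<-[P:5](c1ccccc1)(c1ccccc1)c1ccccc1)([c:4]1c(C)c(N(CCO)S(=O)(C)=O)c2[nH]c(=O)c(=O)[nH]c2c1)[Br:3]>>[Pd:2]1([Br:3])(<-[c:4]2(c(C)c(N(S(=O)(C)=O)CCO)c3c(c2)[nH]c(c(=O)[nH]3)=O)[CH2:1][CH2:6]1)<-[P:5](c1ccccc1)(c1ccccc1)c1ccccc1`. Arrows in the drawing mark ligand atoms that lend electrons to the metal, and arrows from neighbouring carbons stand for one side-on hold. The drawing shows an insertion of an alkene into a bond between palladium and an aryl carbon. At the start Pd2 carries triphenylphosphine and bromide, alongside the aryl carbon C4 and the two-carbon alkene unit C6-C1. C4 sits in the benzene ring, bonded to the carbon that carries the methyl group. The energies and coordinates come from the neural network potential OrbMol v2. As drawn, C4-C1 forms, Pd2-C1 breaks, C6-C1 drops from a double to a single bond and Pd2-C4 loosens. C6 stays on Pd2 throughout, first inside the side-on hold and afterwards as a carbon singly bonded to the metal. In the end drawing, Pd2, C6, C1 and C4 make a four-membered ring.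

The drawing leaves some matters open. Which atoms lie opposite each other on Pd2 at each end of the step? On Pd2, C4 lies opposite Br3 at the start and C6 opposite P5 at the end; forms with the ligands rearranged were left out. How does the alkene lie at the start? At the start the alkene already lies near the plane of the other ligands, and the cost of turning it from an upright form is not counted. What remains between C4 and the metal once C1 has joined it? C4 stays on Pd2 at the end in a looser hold, drawn as an arrow.

The bond being made comes first. In the reactant form C4-C1 is 2.70 Å, at the transition state 1.97 Å, in the product form 1.53 Å. Next come the two contacts between the metal and the carbons that join. In the reactant form Pd2-C4 is 2.02 Å, at the saddle point 2.12 Å, and in the reactant form Pd2-C1 is 2.36 Å, at the transition state 2.33 Å, in the product form 2.69 Å. The alkene unit and its remaining contact with the metal follow. Pd2-C6 is 2.08 Å at the saddle and 2.03 Å in the product form, while C6-C1 passes from 1.35 Å through 1.42 Å in the transition structure to 1.51 Å. The bystanders on the metal complete the picture. Pd2-P5 passes from 2.30 Å in the reactant form to 2.35 Å at the saddle and to 2.44 Å in the product form. OrbMol v2 was fitted to ωB97M-V/def2-TZVPD; a small network taught at this level on similar steps corrected its electronic energies. Pd2-Br3 moves from 2.53 Å through 2.47 Å at the saddle point to 2.44 Å. The scale is gas-phase electronic energy, from the starting minimum. The path from the start to the end climbs over a 12.3 kcal/mol barrier. The path started from a single starting conformer. The end lies 4.9 kcal/mol below the start, and the reverse direction faces a barrier that comes to 17.2 kcal/mol for the way back. The remaining steps of the cycle were left out.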